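`COC(=O)C[S@@:2]([CH2:1][C:7](C)=[CH2:5])=[N:8]C(C)=O`

The bond to make is C5-N8 and the bond to break is C1-S2, and you read both off this reaction: `COC(=O)C[S@@:2]([CH2:1][C:7](C)=[CH2:5])=[N:8]C(C)=O>>COC(=O)C[S:2][N:8](C(C)=O)[CH2:5][C:7](C)=[CH2:1]`. As drawn, from left to right, this step is a [2,3] rearrangement of an allyl sulfilimine to an N-allyl sulfenamide.

What do you have on the left? S2 carries three partners: C1, the methylene carbon of an arm that leads on to a methyl ester, and N8, which is drawn with a double bond to S2. N8 also carries an acetyl group. C1 is a methylene carbon bonded to C7, C7 carries a methyl group, and C5 is the terminal methylene carbon, joined to C7 by the double bond. What do you have on the right? N8 has three partners: S2, the acetyl carbon and C5. S2 has two: N8 and the methylene carbon of the ester arm. And the three carbons between the two heteroatom ends? C7-C1 rises to a double bond, and C5-C7 drops to a single bond. The link between sulfur and nitrogen is drawn double on the left and single on the right. S2 is drawn as a stereocentre on the left, and the right side has no stereocentre drawn.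

A barrier is counted from the reactant at its lowest located minimum; one level serves throughout, B3LYP-D3(BJ)/def2-SVP, and the energies are electronic; a solvent model enters by single points alone, on the geometries optimised in the gas phase. This step has a barrier of 17.7 kcal/mol in a conductor-like polarizable continuum model of acetonitrile and one of 17.2 kcal/mol in the SMD (solvation model based on density) continuum model of acetonitrile: a change of -0.5 kcal/mol. Across the 70 steps counted in this class, the barrier shifts by a median of -0.7 kcal/mol, in eight of ten steps by -0.8 kcal/mol to -0.4 kcal/mol; this step is one of the counted; it lies within that span. With a further step of the class in view, take 0.7 kcal/mol off the value in the conductor-like model of acetonitrile, and the result estimates that step's barrier in the SMD model of acetonitrile; that estimate has a margin of 0.3 kcal/mol (so far does the span reach from its median); the margin is on the shift alone, not on how true either model is. With this step's own numbers the rule reads 17.7 kcal/mol less 0.7 kcal/mol, or 17.0 kcal/mol; computed in the SMD model of acetonitrile, the barrier is 17.2 kcal/mol, and that leaves 0.2 kcal/mol, inside the margin; had nothing been taken off, 0.5 kcal/mol would lie between the two. On the same geometries the more reliable ωB97M-V/def2-TZVP puts this step's gas-phase barrier 9.0 kcal/mol higher than B3LYP-D3(BJ)/def2-SVP does.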